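`Fc1cccc([C:1]2=[CH:8][CH2:11][CH:9]=[CH:4][CH2:5]2)c1>>Fc1cccc(-[c:1]2[cH:8][cH:11][cH:9][cH:4][cH:5]2)c1.[H][H]`

`F[C:1]1=[CH:8][CH2:11][CH:9]=[CH:4][CH2:5]1>>F[c:1]1[cH:8][cH:11][cH:9][cH:4][cH:5]1.[H][H]`

Taken from left to right as drawn, each of the two reactions is a loss of dihydrogen from a cyclohexa-1,4-diene to an arene.

The 3-fluorophenyl member and the fluoro member share one six-membered carbon ring and one set of atom labels. On the left-hand side of each stands a single molecule, in which C8-C1 and C4-C9 are drawn as double bonds, and C11 and C5 are the two ring carbons that each carry two hydrogens, among them H11 on C11 and H5 on C5. On the right-hand side stand two molecules: an arene and dihydrogen. The right-hand side has the new H11-H5 bond, and H11-C11 and C5-H5 are gone. C11-C8, C11-C9, C1-C5 and C5-C4 are drawn single on the left; on the right these four, with C8-C1 and C4-C9, are the six bonds of the arene ring. The one group that is changed is the substituent on C1, on both sides: a 3-fluorophenyl group in the 3-fluorophenyl member, a fluoro group in the fluoro member. C1 stands next to C5, the carbon of the C5-H5 bond, and C8 separates it from C11. In the 3-fluorophenyl member the fluorine atom stands further off, on the phenyl ring; in the fluoro member it stands on C1 itself.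

The structures of reactants and products were optimised once, at B3LYP-D3(BJ)/def2-SVP, and both levels use them; one definition serves both members: right-hand side less left-hand side, taken between the separate, relaxed molecules of the two sides; the four reaction energies are electronic energies, computed for the gas phase; lower means further towards the negative; at 1.0 kcal/mol or less apart, two reaction energies are too close to call.

The 3-fluorophenyl member has a reaction energy of -0.7 kcal/mol at M06-2X/def2-TZVP, the fluoro member one of 1.1 kcal/mol: a difference of 1.8 kcal/mol, and the 3-fluorophenyl member lies lower.

At ωB97M-V/def2-TZVP, 0.6 kcal/mol is computed as the reaction energy of the 3-fluorophenyl member, 2.4 kcal/mol as that of the fluoro member; the difference comes to 1.8 kcal/mol, and the lower value belongs to the 3-fluorophenyl member.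

The difference, the fluoro member's reaction energy less the 3-fluorophenyl member's, is itself a reaction energy: that of a formal exchange, the fluoro member's reaction run forwards and the 3-fluorophenyl member's run backwards.

Putting ωB97M-V/def2-TZVP in place of M06-2X/def2-TZVP shifts the 3-fluorophenyl member's reaction energy by +1.3 kcal/mol and the fluoro member's by +1.3 kcal/mol; the difference is +1.8 kcal/mol both times: unchanged to the tenth.

From 71 reactions of this class 107 pairs were formed and counted: signs aside, the median is 1.5 kcal/mol for a reaction energy's shift and 0.1 kcal/mol for a difference's change, and 0.2 kcal/mol bounds the change in eight pairs out of ten; a lower member is named at M06-2X/def2-TZVP in 45 pairs; at ωB97M-V/def2-TZVP that member stays lower in 43, gives way in none, and the call is too close in 2; the pairs counted for the class include this pair.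

For one more pair from the class, estimate the difference at ωB97M-V/def2-TZVP by the one at M06-2X/def2-TZVP; eight times out of ten the two lie within 0.2 kcal/mol; of the 45 ranked pairs the ranking survives in 43; for a single reaction energy the median shift is 1.5 kcal/mol: at least twice a difference's 0.1 kcal/mol; whether either level is right in itself, these counts do not say.

In this pair the difference is the same to the tenth at both settings, within the rule's 0.2 kcal/mol; at M06-2X/def2-TZVP as at ωB97M-V/def2-TZVP, the lower reaction energy belongs to the 3-fluorophenyl member.

How often such an estimate holds was counted on some computed cases of the class; for further cases it may hold less often.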